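The bonds to be made and broken can be read from the labelled reaction `CC(C)(C)O[C@@H:8](C)[C:1](=O)[N:2]=[N+:4]=[N-:5]>>CC(C)(C)O[C@@H:8](C)[N:2]=[C:1]=O.[N:4]#[N:5]`: C8-N2 forms, and C8-C1 and N2-N4 break. The step drawn here, read from left to right, is a Curtius rearrangement. The reactant is an acyl azide. Its carbonyl carbon C1 carries a doubly bonded oxygen, the azide chain through N2, and C8. C8 is a stereocentre bearing one hydrogen, a methyl group and the oxygen of a tert-butoxy group. The azide chain runs from N2 through N4 to N5, with a formal positive charge on N4 and a formal negative charge on N5. Two molecules stand on the product side. One is an isocyanate, whose atoms run from C8 through N2 and C1 to the oxygen. C1 has three neighbours in the acyl azide and two in the isocyanate. C1-N2 rises to a double bond. The other product is dinitrogen, built from N4 and N5, with a triple bond between two atoms that carry no formal charge. In the azide, N4-N5 is drawn double. At C8, N2 takes the place that C1 has in the reactant, and the drawn configuration is the same on both sides.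
All energies are electronic energies in the gas phase; a reaction energy is the difference between the separate, relaxed molecules of the two sides; the geometries come from B3LYP-D3(BJ)/def2-SVP and stay the same at both levels. This step's reaction energy reads -52.8 kcal/mol at B3LYP/def2-SVP and -49.5 kcal/mol at B3LYP-D3(BJ)/def2-SVP; the shift is +3.3 kcal/mol. Within the class, over 224 counted steps, the shift has a median of +3.2 kcal/mol, eight of ten from +2.4 kcal/mol to +3.8 kcal/mol; among those counted, this step lies inside that span. For a further step in this class, the estimate of the reaction energy at B3LYP-D3(BJ)/def2-SVP is the value at B3LYP/def2-SVP plus 3.2 kcal/mol, give or take 0.8 kcal/mol, as far as that span reaches from the median; it is the shift's spread that the margin measures: how near either level comes to the true value is another matter. Worked on this step, -52.8 kcal/mol plus 3.2 kcal/mol makes -49.6 kcal/mol, where B3LYP-D3(BJ)/def2-SVP gives -49.5 kcal/mol; the two values lie 0.1 kcal/mol apart, inside the margin. This step's reaction energy is better taken from ωB97M-V/def2-TZVP, which on the same geometries gives -59.0 kcal/mol.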